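The problem as it is set: take the rearrangement `C[C:9](=O)[C:6](C)(C)O[C:1](N)=[O:8]>>C[C:9](=O)[O:8][C:1]1(N)O[C:6]1(C)C`, in which one molecule gives one molecule. How high is the barrier, and what is the reaction energy? The convention for the answer: barriers are counted from the reactant as the data set optimised it on its own; unless something else is named they are given in electronic energy, in the gas phase, at B3LYP-D3/TZVP. The RGD1 data set gives the energies, at B3LYP-D3/TZVP; ours, on the set's geometries, are the bond orders and charges, at B3LYP-D3(BJ)/def2-SVP; the set assigned the saddle point to this reaction with a trained classifier, and it reports no path followed from it at a DFT level.

The solution begins with the drawn structures. In the reactant `C[C:9](=O)[C:6](C)(C)O[C:1](N)=[O:8]` the carbon C6 carries two methyl groups, the acetyl carbon C9 and the ether oxygen that ties it to the carbamate carbon C1. C1 also holds an amino group and the carbonyl oxygen O8. In the product `C[C:9](=O)[O:8][C:1]1(N)O[C:6]1(C)C` the acetyl group sits on O8 as an ester, and C1, the ether oxygen and C6 make a three-membered ring. Three bonds have to be dealt with. C6-C9 breaks. C9-O8 forms. C6-C1 forms, and this closes the small ring. The carbonyl bond C1-O8 drops to a single bond. The reacting atoms C6, C9, O8 and C1 make a ring of four atoms at the transition state, so the acetyl shift and the ring closure belong to one saddle point.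

What would one guess from the structures alone? The forecaster pictured O8 as the nucleophile that captures the acyl carbon C9 while C6-C9 loosens. It reasoned that the electron density freed at C6 would be taken up by C1. The forecaster expected the breaking bond to be well stretched and the new bond from C9 to O8 to be still long. For the energy, the forecaster reasoned that the barrier should be high, since a carbon-carbon bond to a fully substituted carbon would break with nothing to stabilise charge. The forecaster thought that the amino group on C1 and the ketone carbonyl on C9 would help, so that the step should be costly but feasible.

Now the geometry. The calculation gives C6-C1 at 1.91 Å and C9-O8 at 1.56 Å and C6-C9 at 2.31 Å at the transition state. On the acetyl carbon and its new oxygen partner: the forecast of 1.95 Å for C9-O8 was 0.39 Å too long. On the bond that breaks: the forecast of 2.15 Å for C6-C9 was 0.16 Å too short.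

The next question is how far each bond has changed at the saddle point. A word on terms: by bond order is meant the Wiberg bond order in the IAO basis, by charge the IAO charge, at B3LYP-D3(BJ)/def2-SVP on the data set's geometries. The calculation finds that C6-C9 has made 71% of its change in bond order at the transition state, and C9-O8 has made 63% of its change in bond order. For the ring closure, C6-C1 has made 36% of its change in bond order. Set side by side, the bond order of C9-O8 at the transition state, 0.67, is larger than that of C6-C1, 0.32. The former carbonyl bond shows a bond order of 1.07 for C1-O8 at the transition state. As a whole, the saddle point is central, and on average the three forming and breaking bonds stand at 57% of their change in bond order at the transition state.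

What remains is the energy. The calculation gives an 82.3 kcal/mol barrier in electronic energy at B3LYP-D3/TZVP in the gas phase (above the reactant as the data set optimised it on its own). On this height: the blind forecast of 45.0 kcal/mol for the barrier in electronic energy at B3LYP-D3/TZVP in the gas phase (above the reactant as the data set optimised it on its own) was 37.3 kcal/mol too low. For the balance between the two sides the calculation gives a 29.9 kcal/mol reaction energy in electronic energy at B3LYP-D3/TZVP in the gas phase (between the molecules of the two sides, each as the data set optimised it on its own). For the way back it gives a 52.5 kcal/mol reverse barrier in electronic energy at B3LYP-D3/TZVP in the gas phase (above the product as the data set optimised it on its own).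

The answer: a barrier of 82.3 kcal/mol in electronic energy at B3LYP-D3/TZVP in the gas phase (above the reactant as the data set optimised it on its own); a reaction energy of 29.9 kcal/mol in electronic energy at B3LYP-D3/TZVP in the gas phase (between the molecules of the two sides, each as the data set optimised it on its own).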